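In this step, which goes first: the bond that is lost or the bond that is made? The reaction as drawn is `O=[S@:3](c1ccc(Br)cc1)[O:9][CH2:7][C:8](Cl)=[CH2:2]>>O=[S:3](c1ccc(Br)cc1)([CH2:2][C:8](Cl)=[CH2:7])=[O:9]`. As drawn, from left to right, this step is a [2,3] rearrangement of an allyl sulfinate to an allyl sulfone.

Start with the atoms around sulfur. S3 carries a benzene ring with a bromine on it, a terminal oxygen and O9, and O9 links it to the methylene carbon C7. C7 is joined to C8, which bears the chlorine, and C8 is double-bonded to the methylene end C2. In the product S3 is bonded to C2, so C2-S3 forms and C7-O9 breaks. O9 stays on sulfur, and O9-S3 rises to a double bond. C2-C8 drops to a single bond, and C8-C7 rises to a double bond.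

Several questions are open. Does all of this happen in one passage, or does the path pause on the way? What do the two bonds look like at the saddle point, and which has come further? Which atoms take up or give up charge? And what does the step cost?

At the transition state the reacting atoms form a ring of five atoms. The optimised structure has 2.49 Å for C2-S3 and 2.01 Å for C7-O9 at the transition state. For scale, the two end points of the path offer a C7-O9 distance of 1.42 Å at the reactant end of the path and a C2-S3 distance of 1.84 Å at the product end of the path.

Distances alone leave the progress of each bond open. Bond orders are Wiberg bond orders in the IAO basis and charges are IAO charges, at B3LYP-D3(BJ)/def2-SVP. C2-S3 stands at 33% of its change in bond order at the transition state, and C7-O9 stands at 59% of its change in bond order. That settles the opening question: along the path C7-O9 changes before C2-S3. Is there a break in that sequence? Along the path the bonds change in one stage. And where does the saddle point lie between the two ends? On average the two forming and breaking bonds stand at 46% of their change in bond order at the transition state, and the transition state is central.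

Now the charges, atom by atom. On sulfur the calculation has a charge of 1.23 e on S3 at the reactant end of the path against a charge of 1.46 e on S3 at the transition state. O9 shows a charge of -0.56 e on O9 at the reactant end of the path beside a charge of -0.72 e on O9 at the transition state.

How high is the saddle point? The setting, unless another is named: electronic energy, ωB97M-V/def2-TZVP//B3LYP-D3(BJ)/def2-SVP, the gas phase, with a barrier measured from the reactant at its lowest located minimum. The calculation gives a 37.7 kcal/mol barrier in electronic energy above the reactant at its lowest located minimum at ωB97M-V/def2-TZVP//B3LYP-D3(BJ)/def2-SVP in the gas phase. And where does the step end? Its end point comes with a reaction energy of -10.2 kcal/mol in electronic energy between the reactant and the product, each at its lowest located minimum at ωB97M-V/def2-TZVP//B3LYP-D3(BJ)/def2-SVP in the gas phase.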